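In the drawn reaction `N(C(=O)C)[C@H]1[C@H](O[C:3](O/N=[N+](/N2CCCC2)[O-])C[C@@H]1O)[C@@H]([C@H](O)CO)O.[CH:1](=[CH2:5])C(OC)=O>>[C@H]([C@H]1O[C@@:3](C[C@@H]([C@H]1NC(=O)C)O)([CH2:5][CH:1]C(OC)=O)O/N=[N+](\[O-])N1CCCC1)([C@@H](CO)O)O`, C3 is a ring carbon with three bonds and an unpaired electron. It sits in the sugar ring between the ring oxygen and a ring methylene, and it also bears the oxygen of the diazeniumdiolate group. In the methyl acrylate, C5 is the terminal methylene and C1 carries the ester group.

Which bonds change? C3-C5 forms, and C5-C1 drops to a single bond. The product carries its unpaired electron on C1, next to the ester group. The step is an attack of a carbon radical on an alkene that bears an acceptor group.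

What should the groups around C3 do to the barrier? The forecaster reasoned that the two oxygens on C3 would make the radical nucleophilic and a good match for the acrylate. That should favour a low barrier. Loss of stabilisation at the tertiary centre should oppose this, and the inductive pull of the diazeniumdiolate oxygen should oppose it too. Weak contacts between the acrylate and the hydroxyl and amide groups would be partly given up at the saddle point. The forecaster judged that these effects would partly cancel. It expected an early transition state with a long forming bond. The substituted centre should also keep the partners somewhat apart.

How long is the forming bond? The computed saddle point shows C3-C5 of length 2.39 Å at the transition state. The guess of 2.30 Å for C3-C5 ended up 0.09 Å too short.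

What of the alkene bond? Here the calculation yields a C5-C1 length of 1.33 Å in the path's first minimum and a C5-C1 distance of 1.35 Å at the saddle. For comparison, the other side of this step shows C5-C1 at 1.48 Å at the path's product end and a C3-C5 distance of 1.53 Å at the product end.

How high is the barrier? Gas-phase electronic energy is meant, counted from the two partners' complex. A neural network potential named OrbMol v2 provided both geometries and energies. This step has a barrier that comes to 6.0 kcal/mol. The blind guess of 9.0 kcal/mol for the barrier turned out 3.0 kcal/mol too high. A single arrangement and conformer of the partners was followed, and a lower one may exist.

Where does the step finish? For the step as a whole there is a reaction energy that comes to -24.4 kcal/mol between the path's two minima. The potential was built to copy ωB97M-V/def2-TZVPD.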